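`C[CH:4]([NH2:5])[CH2:7]N/[C:2](N)=[N:8]\N`

I start with the ring. Six atoms make it: C4, C7, C2, N8, H5 and N5, in that order round the loop, and N5 closes back onto C4. Every bond that changes lies on this loop. I write the reaction down so that I can read it: `C[CH:4]([NH2:5])[CH2:7]N/[C:2](N)=[N:8]\N>>[H]/[N:5]=[CH:4]\C.N[NH:8][C:2]1(N)N[CH2:7]1`.

Left side. C4 carries a methyl group and the amino nitrogen N5, and C4 is bonded to the methylene carbon C7. C7 is joined through a nitrogen to C2. C2 carries an amino group and a double bond to N8. N8 carries an amino group of its own. H5 sits on N5.

Right side. There are two molecules. The small one, `[H]/[N:5]=[CH:4]\C`, contains C4 and N5. The other, `N[NH:8][C:2]1(N)[CH2:7]N1`, contains C2, C7 and N8, and the former H5 now sits on N8. That second molecule has a three-membered ring: C2, C7 and the nitrogen that links them.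

Now I do the bookkeeping. Two bonds form: C7-C2 and N8-H5. Two bonds break: C4-C7 and N5-H5. C4-N5 rises to a double bond. C2-N8 drops to a single bond. So one molecule splits in two, and H5 crosses from N5 to N8.

Three questions are open. Where does the transition state lie? How high is it? Do the bonds change together or one after the other?

I need the ground rules for the numbers. Unless something else is named, an energy here is an electronic energy at B3LYP-D3(BJ)/def2-SVP in the gas phase, and a barrier is counted from the minimum at the reactant end of the path. Also, bond orders are Wiberg bond orders in the IAO basis.

The four bonds I watch are the two that form and the two that break. I take them in one line each time, in the same sequence. In the calculation, at 1% of the stretch of the path in which the bonds change the electronic energy at B3LYP-D3(BJ)/def2-SVP in the gas phase is 33.8 kcal/mol above the minimum at the reactant end of the path, with C7-C2 at 2.28 Å (bond order 0.02), N8-H5 at 1.93 Å (0.06), C4-C7 at 1.72 Å (0.90), N5-H5 at 1.03 Å (0.87).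

Next I want the top of the climb. Where is it? The transition state lies at 61% of the stretch of the path in which the bonds change. Judged by how far the bond changes have come, the transition state is late. How high is that saddle point? The calculation has a barrier in electronic energy above the minimum at the reactant end of the path at B3LYP-D3(BJ)/def2-SVP in the gas phase that comes to 80.0 kcal/mol. With the second functional and the larger basis I get a barrier in electronic energy above the minimum at the reactant end of the path at ωB97M-V/def2-TZVP//B3LYP-D3(BJ)/def2-SVP in the gas phase that comes to 85.3 kcal/mol.

Now the sequence. How many stages are there? The path has a single stage. I use the new carbon-carbon bond as my yardstick. Along the path C7-C2 lags behind C4-C7, and along the path C7-C2 lags behind N8-H5. Along the path N5-H5 changes before C7-C2. For the yardstick itself I note that C7-C2 reaches half of its change at 74% of the stretch of the path in which the bonds change. And the two bonds to H5, do they move as one? Along the path N5-H5 and N8-H5 change together.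

That leaves one look at the same four bonds, on the far side of the saddle point. I find that at 97% of the stretch of the path in which the bonds change the electronic energy at B3LYP-D3(BJ)/def2-SVP in the gas phase is 63.1 kcal/mol above the minimum at the reactant end of the path, with C7-C2 at 1.61 Å (bond order 0.82), N8-H5 at 1.03 Å (0.83), C4-C7 at 2.62 Å (0.04), N5-H5 at 1.86 Å (0.08).

At 97% of that stretch the path is not yet at its end: the energy there lies 18.9 kcal/mol above the minimum at the product end of the path. The calculation gives a reaction energy in electronic energy between the minima at the two ends of the path at B3LYP-D3(BJ)/def2-SVP in the gas phase that comes to 44.2 kcal/mol.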